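`FC(F)(F)[C:8]#[N+:7][O-:6].c1coc([CH:4]=[O:5])n1`

Let us draw the ring on the board, the five atoms in which the bonds change: C8, N7, O6, C4 and O5. Here is the reaction as drawn: `FC(F)(F)[C:8]#[N+:7][O-:6].c1coc([CH:4]=[O:5])n1>>FC(F)(F)[C:8]1=[N:7][O:6][C@@H:4](c2ncco2)[O:5]1`.

The step drawn here, read from left to right, is a 1,3-dipolar cycloaddition of a nitrile oxide to a carbonyl group.

Let us take the left side one partner at a time. In `[O-:6][N+:7]#[C:8]C(F)(F)F` the chain C8, N7, O6 is a three-atom unit: C8 carries the trifluoromethyl group and is triple-bonded to N7, N7 bears a formal positive charge, and O6 bears a formal negative charge. In `[O:5]=[CH:4]c1ncco1` the carbonyl group is C4 double-bonded to O5, and C4 also carries a hydrogen and a ring that holds one oxygen and one nitrogen.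

Now we join the two ends of the chain to the two carbonyl atoms. Two bonds form, C8-O5 and O6-C4, and the drawing pairs them that way round. O5-C4 drops to a single bond. C8-N7 is drawn triple on the left and double on the right. O6 stays joined to N7 on both sides of the drawing, and neither formal charge remains on the right. The trifluoromethyl group stays on C8, and the other ring stays on C4, which is drawn as a stereocentre in `FC(F)(F)C1=NO[C@@H](c2ncco2)O1`.

We now walk along the path, with two conventions on the board. Barriers are counted from the complex of the two partners; unless something else is named they are given in electronic energy, in the gas phase, at B3LYP-D3(BJ)/def2-SVP. The bond orders are of Wiberg's kind, in the IAO basis.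

Our eyes go to C8-O5 and O6-C4, and the calculation finds that at 3% of the stretch of the path in which the bonds change the electronic energy at B3LYP-D3(BJ)/def2-SVP in the gas phase is 8.9 kcal/mol above the complex of the two partners, with C8-O5 at 2.30 Å (bond order 0.06), O6-C4 at 2.60 Å (0.06).

Where does the transition state lie? The transition state lies at 36% of the stretch of the path in which the bonds change.

How high does it stand? The saddle point carries a 17.6 kcal/mol barrier in electronic energy above the complex of the two partners at B3LYP-D3(BJ)/def2-SVP in the gas phase. Beside it stands an 18.2 kcal/mol barrier in electronic energy above the complex of the two partners at ωB97M-V/def2-TZVP//B3LYP-D3(BJ)/def2-SVP in the gas phase.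

How far have the bond changes come at that saddle point? Judged by how far the bond changes have come at the transition state, 29% on average (under 40% early, over 60% late), the transition state is early; the per cent of the stretch says where it lies on the way, which is another measure.

Along the path the bonds change in one stage.

C8-O5 and O6-C4 are the two new bonds of the ring, and we read them once more. At 98% of the stretch of the path in which the bonds change the electronic energy at B3LYP-D3(BJ)/def2-SVP in the gas phase is 19.1 kcal/mol below the complex of the two partners, with C8-O5 at 1.37 Å (bond order 1.01), O6-C4 at 1.55 Å (0.85).

At 98% of that stretch the path is not yet at its end: the energy there lies 4.3 kcal/mol above the minimum at the product end of the path.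

Overall the step has a -23.4 kcal/mol reaction energy in electronic energy between the minima at the two ends of the path at B3LYP-D3(BJ)/def2-SVP in the gas phase. With the geometries unchanged, a better level, ωB97M-V/def2-TZVP, gives this step a reaction energy of -35.1 kcal/mol.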